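I look at the step as drawn: `C1C(=O)c2ccccc2C(=O)C=1n1cc(nn1)C(C)(C)[OH:5].c1c(cc[n+:4]([C:2](=O)C)c1)N(C)C.C(C)(=O)[O-:7]>>c1ccc2c(C(C=C(C2=O)n2nnc(c2)C([O:5][C:2](=O)C)(C)C)=O)c1.C(C)(=O)[OH:7].c1cc(N(C)C)cc[n:4]1`.

The forecaster thought the acetyl dimethylaminopyridinium a strongly activated acyl donor. The forecaster was given the structures, the bonds that change, the method and what was asked, and no number. The step is an acyl transfer from an acyl pyridinium ion to an alcohol, with a carboxylate taking the proton. On the drawn structures N4 carries the positive charge and O7 the negative one. I keep that in view.

It reasoned that the dimethylamino group should make the pyridine a good but unremarkable leaving group. The forecaster expected two methyl groups and the triazole ring to impede O5 as it nears C2. In the gas phase, acetate should be a strong base. The forecaster reasoned that proton transfer from O5 to O7 should supply most of the nucleophilic push. It pictured a transition state resembling a tetrahedral carbon at C2. The forecaster argued that the forming O5-C2 bond should stay longer than a normal single bond. It reasoned that the pyridine bond would be weak with the oxygen attached, so C2-N4 should be clearly stretched. The forecaster reasoned that the barrier should come from the impeded approach, lost acyl stabilisation and reorganisation of the ion pair. It expected general-base assistance from the acetate to offset part of that cost.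

I set that reasoning down and open the calculation. OrbMol v2 (a neural network potential) produced the geometries and energies. The potential was built to copy ωB97M-V/def2-TZVPD. A small network taught on like steps at the potential's target DFT level adjusted the electronic energies and left the geometries unchanged. The scale is gas-phase electronic energy, from the reactant-side minimum; at the reactant end the molecules lie together as one complex.

I take the energy of the whole step now. The step comes out with a reaction energy of -9.0 kcal/mol, between the path's two minima, with the products still together as one complex.

Now the height, which is my main question. The calculation finds a barrier of 15.7 kcal/mol. The blind guess of 12.0 kcal/mol for the barrier lay 3.7 kcal/mol too low. Only one starting conformer and arrangement of the partners was followed.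

I move on to geometry, one bond at a time. The Wiberg bond orders are those of GFN2-xTB.

I begin with the proton. The reactant has O5-H5 measuring 0.99 Å at the path's start, and the product has an H5-O7 length of 0.98 Å at the path's end. The transition state shows O5-H5 of length 1.27 Å at the saddle point with a bond order of 0.33 for O5-H5. On the acetate side I read H5-O7 measuring 1.15 Å at the saddle with a bond order of 0.50 for H5-O7. I note those and go on.

Next is the carbon-oxygen bond that forms. The product has O5-C2 at 1.37 Å at the product end. In the optimised transition state I see O5-C2 measuring 1.93 Å in the transition structure and a bond order of 0.36 for O5-C2. The forecast of 1.70 Å for O5-C2 turned out 0.23 Å too short.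

One bond remains, the link from C2 to the ring nitrogen. The reactant has a C2-N4 length of 1.45 Å at the path's start. The optimised saddle point shows C2-N4 at 1.53 Å in the transition structure and a bond order of 0.81 for C2-N4. The forecast of 1.85 Å for C2-N4 was 0.32 Å too long. Zero-point energy is not part of the electronic energies, and a hydrogen moves in this step. At the end of this path the pyridine has left the carbon; a shallow tetrahedral adduct on the way is not ruled out at the reference level.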